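Two bonds have to form in the step `C[CH:6]=[N+:1]=[N-:5].COC[C:4]1=[CH:2]CCC1>>COC[C@@:4]12CCC[C@@H:2]1[N:5]=[N:1][C@@H:6]2C`: C6-C4 and N5-C2. On the other side of the ledger, C6-N1 drops to a single bond and C4-C2 drops to a single bond, each of them drawn double in the reactants, and the drawing shows no bond breaking outright. The step drawn here, read from left to right, is a 1,3-dipolar cycloaddition of a diazo compound to an alkene.

Read from the drawing, the three-atom partner is `C[CH:6]=[N+:1]=[N-:5]`: C6 carries a methyl group and one hydrogen and is doubly bonded to N1, which bears the formal positive charge, and N5 at the terminus bears the formal negative charge. The other partner, `COC[C:4]1=[CH:2]CCC1`, is a ring of five carbons whose double bond joins C4, which carries the methoxymethyl group, to C2, which carries one hydrogen. In the drawn product, `COC[C@@:4]12CCC[C@@H:2]1[N:5]=[N:1][C@@H:6]2C`, C4, C2, N5, N1 and C6 make up a new five-membered ring, fused to the old ring along C4-C2. The formal charges are gone, N1-N5 is drawn double on both sides of the arrow, and C4 now bears four carbon neighbours: C2, C6, a ring methylene and the methylene of the methoxymethyl group. C6 keeps its methyl group and its hydrogen, and C2 keeps its hydrogen.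

The drawing leaves the path between these structures open: where the transition state lies, how high it stands, and what the two new bonds look like on the way. For all that follows, unless something else is named, an energy here is an electronic energy at B3LYP-D3(BJ)/def2-SVP in the gas phase and a barrier is counted from the complex of the two partners. Bond orders are Wiberg bond orders in the IAO basis. The path runs in one stage.

Where on this path does the transition state lie? The transition state is reached at 38% of the stretch of the path in which the bonds change. How high does it stand? The calculation finds a barrier of 16.0 kcal/mol in electronic energy above the complex of the two partners at B3LYP-D3(BJ)/def2-SVP in the gas phase. Beside it stands a barrier of 18.6 kcal/mol in electronic energy above the complex of the two partners at ωB97M-V/def2-TZVP//B3LYP-D3(BJ)/def2-SVP in the gas phase. How far have the bond changes come at that saddle point? Judged by how far the bond changes have come at the transition state, 32% on average (under 40% early, over 60% late), the transition state is early; the per cent of the stretch says where it lies on the way, which is another measure.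

Look next at C6-C4 and N5-C2: at 48% of the stretch of the path in which the bonds change, the electronic energy at B3LYP-D3(BJ)/def2-SVP in the gas phase is 14.7 kcal/mol above the complex of the two partners, with C6-C4 at 2.19 Å (bond order 0.45), N5-C2 at 2.16 Å (0.42). Then C6-C4 and N5-C2 again: at 99% of that stretch the energy is -22.3 kcal/mol, with C6-C4 at 1.65 Å (bond order 0.92), N5-C2 at 1.63 Å (0.90). At 99% of that stretch the path is not yet at its end: the energy there lies 7.3 kcal/mol above the minimum at the product end of the path. The calculation gives a -29.6 kcal/mol reaction energy in electronic energy between the minima at the two ends of the path at B3LYP-D3(BJ)/def2-SVP in the gas phase. B3LYP-D3(BJ)/def2-SVP puts this step's reaction energy too high: on the same geometries ωB97M-V/def2-TZVP gives -36.8 kcal/mol.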